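Read as drawn, `C[Si](C)(C)[c:4]1c(=O)o[cH:9][cH:8][cH:7]1.FC(F)[C:2]#[CH:1]>>C[Si](C)(C)[C@:4]12C(=O)O[C@H:9]([CH:8]=[CH:7]1)[C:2](C(F)F)=[CH:1]2` places a trimethylsilyl group on the reacting atom C4 and a difluoromethyl group on the reacting atom C2. The step drawn here, read from left to right, is a Diels-Alder reaction of a 2-pyrone with an alkyne.

The pyrone `C[Si](C)(C)[c:4]1[cH:7][cH:8][cH:9]oc1=O` is a six-membered ring of five carbons and one oxygen, with a lactone group built into the ring: the carbonyl carbon stands between the ring oxygen and C4. C4 bears the silyl group and the carbonyl carbon, and is joined in the ring to C7. C7 and C8 each carry one hydrogen. C8 is bonded to C9, which carries a hydrogen and is bonded to the ring oxygen. The two reacting ends of the pyrone are C4 and C9, and each stands directly beside a ring atom of the lactone group: C4 beside the carbonyl carbon, C9 beside the oxygen. In the drawn double-bond form, the ring has double bonds at C4-C7 and C8-C9, with the single bond C7-C8 between them.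

The alkyne `[CH:1]#[C:2]C(F)F` has the triple bond C1-C2. C1 is its terminal carbon and carries a hydrogen; C2 carries the difluoromethyl group, a carbon with two fluorines and one hydrogen.

Two bonds form: C4-C1 and C9-C2. The silyl-bearing carbon of the pyrone joins the hydrogen-bearing end of the alkyne, and the carbon beside the ring oxygen joins the end with the difluoromethyl group. In the same step, C4-C7 and C8-C9 each drop to a single bond, C7-C8 rises to a double bond, and the triple bond C1-C2 becomes a double bond.

The product `C[Si](C)(C)[C@@:4]12[CH:7]=[CH:8][C@@H:9](OC1=O)[C:2](C(F)F)=[CH:1]2` has a new six-membered carbon ring, C4, C7, C8, C9, C2 and C1, bridged between C4 and C9 by the carbonyl carbon and the ring oxygen; C4 now bears the silyl group and three ring carbons and no hydrogen, and C9 bears a hydrogen, the ring oxygen and two ring carbons.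

B3LYP-D3(BJ)/def2-SVP for energies, geometries and harmonic frequencies alike, ideal gases at 298.15 K and 1 atm each; in this class two molecules meet at the saddle point, and barriers count from the separated molecules. The Gibbs free energy of activation is the electronic barrier plus the changes in zero-point energy and thermal enthalpy, plus the entropy term, which is minus the temperature times the change in entropy. A correction of +13.8 kcal/mol leads from 15.6 kcal/mol in electronic energy to 29.4 kcal/mol in free energy. Two molecules become one unit at the saddle point, so free motion turns into vibration: the entropy term alone comes to +13.5 kcal/mol. 157 reactions counted for the class: a median correction of +13.5 kcal/mol, four in five between +12.4 kcal/mol and +14.8 kcal/mol; here it lies inside that range. Adding 13.5 kcal/mol to the electronic barrier of each of these reactions gave the one in free energy to within 1.3 kcal/mol in at least four cases in five: the margin to keep. 15.6 kcal/mol plus 13.5 kcal/mol makes 29.1 kcal/mol; computed: 29.4 kcal/mol; the gap, 0.3 kcal/mol, lies inside the margin.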